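In `CO[C:6]1=[CH:8][CH2:3][CH2:9][CH:2]=[C:4]1C.N#C/[CH:12]=[CH:5]/C#N>>CO[c:6]1[cH:8][cH:3][cH:9][cH:2][c:4]1C.N#C[CH2:12][CH2:5]C#N` the bonds to make are H3-C12 and H9-C5, and the bonds to break are H3-C3 and C9-H9. As drawn, from left to right, this step is a transfer of two hydrogens from a dihydroarene to an alkene, drawn as one step. The dihydroarene `CO[C:6]1=[CH:8][CH2:3][CH2:9][CH:2]=[C:4]1C` is a six-membered carbon ring. Walking it once: C6, C8, C3, C9, C2, C4, and back to C6, with double bonds drawn between C6 and C8 and between C2 and C4. Those two double bonds are linked through the single bond from C4 to C6, which makes a conjugated diene. C3 and C9 are neighbouring ring methylene carbons, and they are the hydrogen sources: H3 sits on C3 and H9 on C9, and each of these carbons bears a second hydrogen as well. C6 carries a methoxy group and C4 a methyl group, while C8 and C2 each bear one hydrogen. The alkene `N#C/[CH:12]=[CH:5]/C#N` has a single double bond, between C12 and C5. Each of those carbons bears one hydrogen and one cyano group, and the two cyano groups are drawn trans. Note the pairing: H3 goes from C3 to C12, and H9 goes from C9 to C5. What is new in `CO[c:6]1[cH:8][cH:3][cH:9][cH:2][c:4]1C` is the benzene ring, with C3 and C9 now bearing one hydrogen each. On the other side, C12-C5 drops to a single bond in `N#C[CH2:12][CH2:5]C#N`, where C12 and C5 are methylene carbons, each with its cyano group. The geometries come from B3LYP-D3(BJ)/def2-SVP; the barriers, electronic energies in the gas phase, count from the separated molecules. The barrier of this step: 24.8 kcal/mol at B3LYP/def2-SVP; 16.1 kcal/mol at B3LYP-D3(BJ)/def2-SVP; the move, -8.7 kcal/mol. The class's own record, 50 steps computed alike: a median move of -8.2 kcal/mol, eight of ten from -11.0 kcal/mol to -5.0 kcal/mol: this step lies inside that span. The barrier at B3LYP-D3(BJ)/def2-SVP of a next step computed alike is estimated by its barrier at B3LYP/def2-SVP with the class's median added, give or take 3.2 kcal/mol: eight of ten or more of the steps counted came within the allowance. If nothing is added, this step's barrier at B3LYP/def2-SVP is 8.7 kcal/mol off the one at B3LYP-D3(BJ)/def2-SVP; with the median added the sum reads 16.6 kcal/mol and misses by 0.5 kcal/mol: within the allowance. This step is itself among the 50 steps counted. On the same geometries the more reliable ωB97M-V/def2-TZVP gives this step a barrier of 27.7 kcal/mol.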